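Let us put the two reactants on the board, the tert-butyl member `C[C:8](=[O:4])[N:5]([SiH3:6])C(C)(C)C` and the ethyl member `CC[N:5]([SiH3:6])[C:8](C)=[O:4]`. On N5 we see three groups: the silyl group through Si6, the acetyl group through C8, and the alkyl group that we vary. C8 carries O4 and a methyl group. Now we draw the step for the tert-butyl member: `CC(C)(C)[N:5]([C:8](C)=[O:4])[SiH3:6]>>CC(C)(C)/[N:5]=[C:8](\C)[O:4][SiH3:6]`. Si6-O4 forms and Si6-N5 breaks in the same step. N5-C8 rises to a double bond and C8-O4 drops to a single bond. The ethyl member does the same thing and arrives at `CC/[N:5]=[C:8](\C)[O:4][SiH3:6]`. So the one change we have made sits directly on N5, a reacting atom whose bond to Si6 breaks.

What would that change do to the barrier? The forecaster reasoned that the tert-butyl group on N5 would press against the silyl and acetyl groups in the reactant. It thought that the transition state should release part of that pressure. To the forecaster, the product should give the tert-butyl member the larger driving force. The forecaster assumed that the hydrogens on silicon would keep any contact with the tert-butyl group small. The forecaster concluded that the tert-butyl member would have the lower barrier, and it guessed a definite gap between the two.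

For the energies, the level is ωB97M-V/def2-TZVP//B3LYP-D3(BJ)/def2-SVP in the gas phase and the energies are given in electronic energy, unless something else is named; a barrier is counted from the reactant at its lowest located minimum. As to the order of the two barriers in the calculation, the blind forecast that the tert-butyl member would have the lower barrier holds: the barrier in electronic energy above the reactant at its lowest located minimum at ωB97M-V/def2-TZVP//B3LYP-D3(BJ)/def2-SVP in the gas phase for the ethyl member, 11.3 kcal/mol, is higher than that for the tert-butyl member, 5.9 kcal/mol. The blind forecast of 2.0 kcal/mol for the gap by which the tert-butyl member would lie below the other, both barriers taken in electronic energy above the reactant at its lowest located minimum at ωB97M-V/def2-TZVP//B3LYP-D3(BJ)/def2-SVP in the gas phase, came out 3.4 kcal/mol too small. In the computed energies, the barrier in electronic energy above the reactant at its lowest located minimum at ωB97M-V/def2-TZVP//B3LYP-D3(BJ)/def2-SVP in the gas phase of the tert-butyl member lies 5.4 kcal/mol below that of the ethyl member.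

Now we look at each member's transition state. Bond orders are Wiberg bond orders in the IAO basis, at B3LYP-D3(BJ)/def2-SVP. The group that varies stands on N5. The bond to ask about next is Si6-N5. Si6-N5 has covered 42% of the way to its product bond order at the transition state of the tert-butyl member, and Si6-N5 has covered 47% of the way to its product bond order at the transition state of the ethyl member. At the other end of the silyl shift stands Si6-O4. Here the calculation finds that the share of its change in bond order that Si6-O4 has made at the transition state of the ethyl member, 59%, is larger than that at the transition state of the tert-butyl member, 53%. Taking the two bonds at once, the mean share of their change in bond order that the two forming and breaking bonds have made at the transition state of the ethyl member, 53%, is larger than that at the transition state of the tert-butyl member, 47%.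

How evenly do the two bonds change? The synchronicity at the transition state of the ethyl member, 0.88, and that at the transition state of the tert-butyl member, 0.88, are about the same. And where does the saddle point sit on the path? The transition state is central in both members.

Where does the step end? For the two products, the reaction energy in electronic energy between the separate, relaxed molecules of the two sides at ωB97M-V/def2-TZVP//B3LYP-D3(BJ)/def2-SVP in the gas phase for the ethyl member, 3.9 kcal/mol, is higher than that for the tert-butyl member, -1.3 kcal/mol. For the last line on the board, the barrier in electronic energy above the reactant at its lowest located minimum at B3LYP-D3(BJ)/def2-SVP in the gas phase for the tert-butyl member, 7.6 kcal/mol, is lower than that for the ethyl member, 13.6 kcal/mol.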